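`C[C:5](=[O:9])/[CH:8]=[C:6](/C(F)F)[CH3:4]`

H4-O9 has to be made and H4-C4 has to be broken in the reaction `C[C:5](=[O:9])/[CH:8]=[C:6](/C(F)F)[CH3:4]>>C/[C:5]([OH:9])=[CH:8]/[C:6](C(F)F)=[CH2:4]`. As drawn, from left to right, this step is a [1,5] sigmatropic shift of hydrogen from a methyl group, cis to the carbonyl group, to the oxygen of an enone or enal, giving a dienol. The reactant is an enone. C5 is its carbonyl carbon, bonded to the carbonyl oxygen O9, to a methyl group and to C8. C8 bears one hydrogen and is double-bonded to C6. C6 carries a difluoromethyl group and the methyl carbon C4, and H4 is one of the three hydrogens on C4. In the same step as the exchange at H4, C5-O9 drops to a single bond, C8-C5 rises to a double bond, C6-C8 drops to a single bond and C4-C6 rises to a double bond. The product, the dienol, has a new hydroxyl group, O9 with the former H4, on C5, and C4 is now a methylene end. B3LYP-D3(BJ)/def2-SVP, gas phase, for energies, geometries and harmonic frequencies alike; in this class one molecule passes through the saddle point, and both barriers count from the reactant at its lowest located minimum. A barrier with zero-point energy is the electronic barrier plus the change in the energy that vibrations retain at absolute zero. The correction of -2.7 kcal/mol carries this step's electronic barrier, 28.8 kcal/mol, to the barrier with zero-point energy, 26.1 kcal/mol. -2.6 kcal/mol is the median correction over 225 of the class's steps, and -2.8 kcal/mol to -2.5 kcal/mol holds four in five of them; the step told here lies inside that range. Taking 2.6 kcal/mol off the electronic barrier of each of these steps gave the one with zero-point energy to within 0.2 kcal/mol in at least four cases in five: the margin to keep. What the median correction gives here, 26.2 kcal/mol, misses the computed 26.1 kcal/mol by 0.1 kcal/mol: inside the margin.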